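Read as drawn, the reactant `N[NH:4][CH2:8][CH2:7][CH:1]=O` is a short chain. N4 is a secondary amine nitrogen that bears one hydrogen and a terminal amino group. It is joined to the methylene carbon C8, which is joined to a second methylene carbon, C7, and C7 carries the aldehyde carbon C1 with its oxygen. The products are `[CH2:7]=[CH2:8]` and `N[NH:4][CH:1]=O`. In going from one side to the other the two methylene carbons are released as an alkene, and the nitrogen ends up attached to the carbonyl carbon. In terms of bonds, N4-C1 forms, C7-C1 breaks and C8-N4 breaks, while the carbon-oxygen double bond is drawn the same on both sides. The reacting atoms N4, C8, C7 and C1 make up a ring of four atoms at the transition state.

What could be anticipated from these structures alone? The forecaster reasoned that N4 has a lone pair and that the neighbouring amino nitrogen should make it more nucleophilic. It reasoned that the natural opening motion would be the attack of N4 on the electrophilic C1. The forecaster expected C8-N4 and C7-C1 to stretch only once that contact was substantially made, so that the path would run in two stages on either side of one transition state. The forecaster argued that cleaving two sigma bonds is what should cost energy, and that the transition state would stand where the ring is as much assembled as dissolved, hence a central position. For the height, the forecaster reasoned that a small four-centre ring should allow only poor orbital overlap, and it expected the loss of two sigma bonds to add to the cost.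

Two conventions are needed for following the computed path. For the energies, unless something else is named, an energy here is an electronic energy at B3LYP-D3(BJ)/def2-SVP in the gas phase, and a barrier is counted from the minimum at the reactant end of the path. For the bonds, by bond order is meant the Wiberg bond order in the IAO basis.

The place to begin is the reactant end of the bond-changing stretch, with attention to the separation of the nitrogen from the carbonyl carbon and to the two bonds that tie the methylene carbons into the chain: 1% into the stretch of the path in which the bonds change, the electronic energy at B3LYP-D3(BJ)/def2-SVP in the gas phase stands at 11.0 kcal/mol above the minimum at the reactant end of the path; N4-C1 is 2.24 Å long (bond order 0.14), C7-C1 is 1.53 Å long (0.96), C8-N4 is 1.47 Å long (0.99).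

From there the quantities to watch are the same three bonds, and the question is in what sequence they respond. As the calculation has it, along the path N4-C1 changes before C7-C1. Regarding the nitrogen's two bonds, the blind forecast that N4-C1 would change before C8-N4 along the path stays open: the calculation does not settle it. As to the profile of the path, the forecast that the path would run in two stages does not hold: the path runs in one stage.

Where does the top of the path lie? According to the computed profile, the transition state lies at 64% of the stretch of the path in which the bonds change. The blind forecast that the transition state would be central holds: judged by how far the bond changes have come, the transition state is central.

How high is that top? The path's own profile yields a barrier in electronic energy above the minimum at the reactant end of the path at B3LYP-D3(BJ)/def2-SVP in the gas phase that comes to 53.1 kcal/mol. A single-point energy on the same geometries returns a barrier in electronic energy above the minimum at the reactant end of the path at ωB97M-V/def2-TZVP//B3LYP-D3(BJ)/def2-SVP in the gas phase that comes to 57.6 kcal/mol. With respect to the height, the blind forecast of 58.0 kcal/mol for the barrier in electronic energy above the minimum at the reactant end of the path at B3LYP-D3(BJ)/def2-SVP in the gas phase came out 4.9 kcal/mol too high.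

Beyond the summit, the thing to inspect is what remains of the links between the departing methylene carbons and the hydrazide fragment: 74% into the stretch of the path in which the bonds change, the electronic energy at B3LYP-D3(BJ)/def2-SVP in the gas phase stands at 46.8 kcal/mol above the minimum at the reactant end of the path; N4-C1 is 1.49 Å long (bond order 0.90), C7-C1 is 2.21 Å long (0.20), C8-N4 is 2.12 Å long (0.20).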